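Start with what sits on the reacting atoms in `CO[C:1]([O:5][CH2:8][C:6](C1CC1)=[CH2:4])=[S:9]>>CO[C:1](=[O:5])[S:9][CH2:4][C:6](C1CC1)=[CH2:8]`: C1 carries a methoxy group, C6 carries a cyclopropyl group, and C4 and C8 are both methylene carbons with two hydrogens each. The step drawn here, read from left to right, is a [3,3] rearrangement of an O-allylic thiono compound to the S-allylic thiolo compound, drawn as one step.

Left side: a thiocarbonate with an allylic group on oxygen. C1 has three neighbours here: the methoxy oxygen, S9 through a double bond, and O5 through a single bond. O5 is bonded to C8, C8 to C6, and C6 to C4 through a double bond, which leaves C4 as the terminal methylene of the alkene.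

Right side: an isomer of the left-hand molecule, a thiocarbonate with the allylic group on sulfur. C1 has a double bond to O5 and a single bond to S9. S9 is bonded to C4, C4 to C6, and C6 to C8 through a double bond, with C8 as the terminal methylene.

Note the bookkeeping. S9-C4 is the new bond, and O5-C8 is gone. C1-O5 rises to a double bond, and S9-C1 drops to a single bond. C8-C6 rises to a double bond, and C6-C4 drops to a single bond.

By reaction energy is meant the difference between the reactant and the product, each at its lowest located minimum; only the level of the energy changes: the geometries are those of B3LYP-D3(BJ)/def2-SVP; the energies are electronic, in the gas phase. This step's reaction energy is -15.1 kcal/mol at B3LYP-D3(BJ)/def2-SVP and -16.1 kcal/mol at ωB97M-V/def2-TZVP, a shift of -1.0 kcal/mol. Within the class, over 344 counted steps, the same change of level shifts the reaction energy by -1.3 kcal/mol in the median, by -1.9 kcal/mol to -0.8 kcal/mol in eight of ten; among those counted, this step lies inside that span. On a further step of the class, the reaction energy at ωB97M-V/def2-TZVP is estimated as the one at B3LYP-D3(BJ)/def2-SVP less 1.3 kcal/mol, with a margin of 0.6 kcal/mol (how far the span above reaches from its median); it is the shift's spread that the margin measures: how near either level comes to the true value is another matter. Worked on this step, -15.1 kcal/mol less 1.3 kcal/mol makes -16.4 kcal/mol, against -16.1 kcal/mol at ωB97M-V/def2-TZVP, a gap of 0.3 kcal/mol, inside the margin.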